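A: Here is the step: `CC(C)(C(=O)O)[CH2:4][CH:8]=O>>CC(C)(C(=O)O)[CH:4]=[C:8]=O.[H][H]`. On seeing it, the forecaster thought of a loss of dihydrogen through a ring of four reacting atoms.

B: Read the bonds off for me.

A: The aldehyde `CC(C)([CH2:4][CH:8]=O)C(=O)O` carries H8 on the carbonyl carbon C8 and H4 on the neighbouring carbon C4. C4-H4 breaks, C8-H8 breaks, and H4-H8 forms. C4-C8 rises to a double bond. What remains is `CC(C)(C=C=O)C(=O)O` beside `[H][H]`.

B: And the carbon next to C4, with its two methyl groups and the acid group?

A: The forecaster reasoned that nothing would leave as an ion, so these groups should matter little.

B: How did it get from there to a barrier?

A: The forecaster argued that the two hydrogens would have to meet across the four-membered arrangement. It reasoned that two strong bonds to hydrogen would be largely gone before the new bond between the hydrogens and the new pi bond could pay them back. The barrier was therefore expected to be very high.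

B: What about the geometry at the saddle point?

A: The forecaster pictured a late transition state, with both bonds from carbon to hydrogen expected to be strongly stretched. The aldehydic bond should be stretched less than the alpha bond, since the forecaster thought the carbonyl carbon would accept hydridic character in its hydrogen more readily. The alpha hydrogen was expected to move with more protonic character, so its bond should be the longer one.

B: Then to the optimised structures. Where do the two bonds start?

A: The starting minimum has a C4-H4 distance of 1.11 Å at the reactant end of the path and a C8-H8 distance of 1.12 Å.

B: And the alpha bond at the top of the path?

A: There the calculation finds a C4-H4 distance of 1.74 Å at the transition state. On that length, the forecast of 1.65 Å for C4-H4 was 0.09 Å too short, which counts as a hit.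

B: The aldehydic one?

A: The saddle point shows a C8-H8 distance of 1.31 Å. The forecast of 1.50 Å for C8-H8 was 0.19 Å too long.

B: How close are the two hydrogens by then?

A: The same structure has an H4-H8 distance of 1.05 Å, to be set beside an H4-H8 distance of 0.76 Å at the product end of the path.

B: Distances are one thing. How far has each bond come electronically?

A: A word on the scheme: bond orders are Wiberg bond orders in the IAO basis and charges are IAO charges, at B3LYP-D3(BJ)/def2-SVP. In these terms C4-H4 has covered 74% of the way to its product bond order at the transition state, while C8-H8 has covered 42% of the way to its product bond order.

B: And the new bond?

A: H4-H8 has covered 28% of the way to its product bond order. Between it and the alpha bond, C4-H4 is further along than H4-H8 at the transition state.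

B: What does the average say?

A: On average the three forming and breaking bonds stand at 48% of their change in bond order at the transition state. Regarding the place of the saddle point on the path, the blind forecast that the transition state would be late does not hold: the saddle point is central.

B: Does the vibration at the saddle point tell which atoms move?

A: The structure has a single imaginary frequency of 1376i cm-1, and of the stretching of the three forming and breaking bonds in the imaginary mode, H4-H8 makes up 59%.

B: Now the energies. What is the convention?

A: For all of them, barriers are counted from the minimum at the reactant end of the path; unless something else is named they are given in electronic energy, in the gas phase, at M06-2X/def2-TZVP//B3LYP-D3(BJ)/def2-SVP.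

B: What does the step cost from end to end?

A: The computed path has a reaction energy in electronic energy between the minima at the two ends of the path at M06-2X/def2-TZVP//B3LYP-D3(BJ)/def2-SVP in the gas phase that comes to 34.2 kcal/mol.

B: Do the other levels give a different climb?

A: One of them yields a barrier in electronic energy above the minimum at the reactant end of the path at B3LYP-D3(BJ)/def2-SVP in the gas phase that comes to 78.4 kcal/mol. Another yields a barrier in electronic energy above the minimum at the reactant end of the path at ωB97M-V/def2-TZVP//B3LYP-D3(BJ)/def2-SVP in the gas phase that comes to 81.2 kcal/mol.

B: And the level that was asked about?

A: That one has a barrier in electronic energy above the minimum at the reactant end of the path at M06-2X/def2-TZVP//B3LYP-D3(BJ)/def2-SVP in the gas phase that comes to 82.0 kcal/mol. For this height, the blind forecast of 85.0 kcal/mol for the barrier in electronic energy above the minimum at the reactant end of the path at M06-2X/def2-TZVP//B3LYP-D3(BJ)/def2-SVP in the gas phase was 3.0 kcal/mol too high.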